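Start with what stays the same in both reactions. Take one of them, drawn with its atom labels: `C[N+:9]([B-:1](F)(F)[CH2:5][C:2](c1ccc(Cl)cc1)=[CH2:6])=[CH2:7]>>C[N:9]([B:1](F)F)[CH2:7][CH2:6][C:2](c1ccc(Cl)cc1)=[CH2:5]`. What do you see on the left? Boron B1 carries two fluorines and is bonded to the nitrogen N9, with a negative formal charge on B1 and a positive one on N9. N9 carries a methyl group and is doubly bonded to the methylene end C7. B1 also holds C5, a methylene linked to C2, and C2 is doubly bonded to the methylene end C6. Walk from C7 through N9, B1, C5 and C2 to C6, and you have counted the six atoms of the reacting ring.

What has to happen? C6-C7 forms and C5-B1 breaks, in the same step. C2-C5 rises to a double bond, C6-C2 drops to a single bond, and N9-C7 drops to a single bond.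

Now the one change. The group on C2 is 4-chlorophenyl in the reaction above and pentafluorophenyl in its partner, `[CH2:6]=[C:2]([CH2:5][B-:1](F)(F)[N+:9](=[CH2:7])C)c1c(F)c(F)c(F)c(F)c1F`. Where does that group sit? C2 keeps the same three neighbours, and it stands next to both C6 and C5, the carbons of the forming and the breaking bond. Two questions are open, then. Does the swap move the barrier, and which way? And how does each of those two bonds stand at the transition state?

Take the barrier. For all that comes, energies are given in electronic energy at ωB97M-V/def2-TZVP//B3LYP-D3(BJ)/def2-SVP in the gas phase and a barrier is counted from the reactant at its lowest located minimum, unless something else is named. Going from the pentafluorophenyl member to the 4-chlorophenyl member lowers the barrier in electronic energy above the reactant at its lowest located minimum at ωB97M-V/def2-TZVP//B3LYP-D3(BJ)/def2-SVP in the gas phase by 4.3 kcal/mol, from 11.1 kcal/mol to 6.8 kcal/mol.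

Now look inside each transition state. Here, by bond order is meant the Wiberg bond order in the IAO basis, at B3LYP-D3(BJ)/def2-SVP. Begin with the forming bond, C6-C7. How far has it come? The share of its change in bond order that C6-C7 has made at the transition state of the pentafluorophenyl member, 44%, and that at the transition state of the 4-chlorophenyl member, 40%, are about the same. And the breaking bond, C5-B1? The share of its change in bond order that C5-B1 has made at the transition state of the 4-chlorophenyl member, 21%, is smaller than that at the transition state of the pentafluorophenyl member, 29%. How do the two bonds stand to each other within the 4-chlorophenyl member? At the transition state of the 4-chlorophenyl member, C6-C7 is further along than C5-B1. Put both bonds on one scale, and the mean share of their change in bond order that the two forming and breaking bonds have made at the transition state of the pentafluorophenyl member, 36%, is larger than that at the transition state of the 4-chlorophenyl member, 30%. How evenly do they change? The synchronicity at the transition state of the pentafluorophenyl member, 0.80, is larger than that at the transition state of the 4-chlorophenyl member, 0.69. And where on the path do these saddle points stand? The transition state is early in both members.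

Where does the step end? Boron has parted from C5 and sits on N9 with its two fluorines, and the double bond now lies between C2 and C5, as in `C=C(CCN(C)B(F)F)c1ccc(Cl)cc1`. The reaction energy in electronic energy between the reactant and the product, each at its lowest located minimum at ωB97M-V/def2-TZVP//B3LYP-D3(BJ)/def2-SVP in the gas phase for the 4-chlorophenyl member, -25.2 kcal/mol, is lower than that for the pentafluorophenyl member, -23.2 kcal/mol. One last look at the barriers: the barrier in electronic energy above the reactant at its lowest located minimum at B3LYP-D3(BJ)/def2-SVP in the gas phase for the 4-chlorophenyl member, 3.4 kcal/mol, is lower than that for the pentafluorophenyl member, 7.1 kcal/mol.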